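Two bonds are at stake in `COCC(COC)[S@H+:9][Si-:7](C)C>>COCC(COC)[S:9][SiH:7](C)C`: Si7-H9 and S9-H9. Si7-H9 forms and S9-H9 breaks, and H9 is the atom that changes its partner. The step drawn here, read from left to right, is a shift of a hydrogen from sulfur to silicon in the Lewis adduct of a silylene with a single thiol molecule, the second half of the insertion into the S-H bond, computed in the gas phase. Throughout, by bond order is meant the Wiberg bond order in the IAO basis, by charge the IAO charge, at B3LYP-D3(BJ)/def2-SVP.

In the drawn reactant, S9 carries H9, Si7 and a carbon bearing two methoxymethyl groups, and it has a formal positive charge. Si7 carries two methyl groups besides S9, and it has a formal negative charge. In the drawn product, both formal charges are gone: Si7 now carries the former H9, and S9 remains attached to Si7 and to the same carbon. The hydrogen therefore has to travel between two atoms that are bonded to each other on both sides of the arrow. Several questions are open. How long are the two bonds to H9 at the transition state? How far has each one come there? How is charge shared among Si7, S9 and H9 on the way? How high is the barrier, and where does the step end?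

The reactant structure has S9-H9 at 1.36 Å at the reactant end of the path, and the product structure has Si7-H9 at 1.49 Å at the product end of the path. Between these two ends, the optimised saddle point has 1.71 Å for Si7-H9 and 1.61 Å for S9-H9 at the transition state. How far has each bond come at that point? The bond orders there are a bond order of 0.49 for Si7-H9 and a bond order of 0.45 for S9-H9. What of the bond between the two heavy atoms, drawn single on both sides? The same structure has a bond order of 0.66 for Si7-S9. In terms of progress, Si7-H9 stands at 55% of its change in bond order, and S9-H9 stands at 54% of its change in bond order. Accordingly, Si7-H9 and S9-H9 are about equally far along at the transition state, and this is a central transition state.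

Now the charges, atom by atom. For silicon, the calculation gives 0.28 e on Si7 at the reactant end of the path and 0.51 e on Si7 at the transition state. For sulfur, the values are 0.13 e on S9 at the reactant end of the path and -0.10 e on S9 at the transition state. The migrating atom has 0.12 e on H9 at the reactant end of the path and 0.07 e on H9 at the transition state.

The energy of the step comes next. Unless something else is named, an energy here is an electronic energy at ωB97M-V/def2-TZVP on geometries from B3LYP-D3(BJ)/def2-SVP in the gas phase and a barrier is counted from the minimum at the reactant end of the path. Between the two minima, the path runs in one stage. In the calculation, level after level on the same structures (the saddle point and the minima on both sides, from B3LYP-D3(BJ)/def2-SVP), the barrier in electronic energy above the minimum at the reactant end of the path in the gas phase reads 11.8 kcal/mol at B3LYP-D3(BJ)/def2-SVP, 12.4 kcal/mol at B3LYP/6-31G(d), 13.6 kcal/mol at B3LYP-D3(BJ)/6-31G(d), 11.6 kcal/mol at PBE0-D3(BJ)/def2-TZVP and 15.3 kcal/mol at ωB97M-V/def2-TZVP. The step closes with a reaction energy that comes to -53.5 kcal/mol between the minima at the two ends of the path, in electronic energy at ωB97M-V/def2-TZVP//B3LYP-D3(BJ)/def2-SVP in the gas phase.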